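Which bonds change in this step? Here is the step as drawn: `C[C@H]1C[C:1](=[O:6])c2ccc(-c3ccccc3)cc21.[IrH+:5]1<-2<-3<-4<-5(<-[NH:7](CC[O:4]1)C)<-[c]1([c]2([c]5([c-]4([c]13C)C)C)C)C>>C[C@H]1C[C@H:1]([OH:6])c2ccc(-c3ccccc3)cc21.[Ir+:5]1<-2<-3<-4<-5([N:7](C)CC[O:4]1)<-[c]1(C)[c]5(C)[c-]2([c]3([c]14C)C)C`. In the drawing C1-H5 and O6-H7 form, and Ir5-H5 and N7-H7 break. The change drawn is a transfer of two hydrogens, one from iridium and one from nitrogen, to a carbonyl group. Arrows in the drawing mark ligand atoms that lend electrons to the metal, and arrows from neighbouring carbons stand for one side-on hold. Geometries and energies stem from OrbMol v2, which is a neural network potential. Now read the metal. At the start Ir5 holds pentamethylcyclopentadienyl and an amino alkoxide. H5 sits on Ir5 and H7 sits on N7, which also carries a methyl group. A carbon chain links N7 to O4, and with Ir5 these atoms make a five-membered ring. The charges drawn on the metal and on its ring cancel, and the complex is neutral.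

The partner is a ketone. C1 carries O6 and belongs to a five-membered ring fused to a benzene ring. That five-membered ring bears a methyl group, and the benzene ring bears a phenyl group. In the end form, C1 carries the former H5 and O6 carries the former H7, which makes the partner an alcohol. The two drawn molecules make up one complex at the start and at the end.

The drawing leaves several things open. Where does each travelling hydrogen stand at the top of the barrier? Ir5-H5 runs from 1.60 Å in the starting form to 1.88 Å at the top of the barrier, and C1-H5 passes from 1.21 Å at the top of the barrier to 1.09 Å in the final form. In the starting form N7-H7 is 1.02 Å, at the top of the barrier 1.15 Å, and in the final form O6-H7 measures 0.98 Å. At the saddle point the hydride lies nearer to carbon than to the metal but still bridges both, and the proton is on the move. No length is given for O6-H7 in the transition structure, where the method is less sure. The angle N7-H7-O6 is 169° at the top of the barrier.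

What happens to the carbonyl group on the way? O6-C1 measures 1.33 Å at the top of the barrier, against 1.21 Å in the starting form and 1.42 Å in the final form.

And how does the ring around the metal respond? Ir5-N7 runs from 2.16 Å in the starting form to 2.10 Å at the top of the barrier and to 1.96 Å in the final form. At the top of the barrier Ir5-O4 reads 2.02 Å; it is 2.06 Å in the starting form and 1.97 Å in the final form.

Last come the energies. OrbMol v2 aims to copy ωB97M-V/def2-TZVPD, and a small network trained at this level on like steps corrected the electronic energies. Zero-point energy is missing from the electronic energies, and a hydrogen moves in this step. The scale is gas-phase electronic energy, from the starting form. From there the step needs a climb of 23.7 kcal/mol to the saddle point. A single arrangement and conformer of the partners was followed, and a lower one may exist. Counted from the start, the final form is 5.2 kcal/mol higher. That end form then faces a return barrier of 18.5 kcal/mol. The remaining steps of the cycle were not calculated.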